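`FC(F)(F)[C:4]#[N+:6][S-:2].CC(=O)[C:1]#[CH:7]`

As drawn, a trifluoromethyl group sits on C4 of one molecule and an acetyl group on C1 of the other, while C7, the second carbon of that molecule's triple bond, carries a hydrogen atom. N6 and S2 bear no substituent. The molecule `FC(F)(F)[C:4]#[N+:6][S-:2]` is a chain in which C4 is joined by a triple bond to N6, and N6 by a single bond to S2. N6 carries a formal positive charge and S2 a formal negative charge. The molecule `[CH:7]#[C:1]C(C)=O` is butynone, whose C1-C7 triple bond ends in the hydrogen-bearing C7; C1 is bonded directly to the carbonyl carbon of the acetyl group. The carbonyl group and its methyl group stand outside the list of bonds that change, as does the carbon of the trifluoromethyl group.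

Two bonds form in this reaction. C4-C1 forms between the carbon that bears the trifluoromethyl group and the carbon that bears the acetyl group, and S2-C7 forms between the sulfur end of the chain and the hydrogen-bearing carbon. C4-N6 and C1-C7, both triple as drawn in the reactants, go down in bond order and remain as ring bonds. The product, `CC(=O)[c:1]1[cH:7][s:2][n:6][c:4]1C(F)(F)F`, is an isothiazole, a five-membered ring with its sulfur and nitrogen atoms bonded to each other. Around the ring the atoms run S2, N6, C4, C1, C7 and back to S2, and the formal charges of the chain are gone. The trifluoromethyl group stays on C4, next to N6. The acetyl group stays on C1, between C4 and C7. The hydrogen atom stays on C7, next to S2.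

For this reaction's class there is a card, counted over 59 reactions that we computed ourselves; as drawn, each is a 1,3-dipolar cycloaddition of a nitrile sulfide to an alkyne, and each has a path that joins its two ends; all of them vary in the group on the nitrile sulfide's carbon and in the group on the triple bond. Energies are electronic energies at ωB97M-V/def2-TZVP//B3LYP-D3(BJ)/def2-SVP in the gas phase; a barrier counts from the separated molecules. The card's median barrier is 6.8 kcal/mol, and eight of ten of its barriers lie between 5.0 kcal/mol and 13.3 kcal/mol. How far such an estimate carries, the members show: left out in turn and given the median of the others, they are missed by 3.2 kcal/mol on the mean; for 37% of them the estimate lies within two kcal/mol. This reaction's own estimate, made without it, is 7.2 kcal/mol. Computed for this reaction itself, the barrier is 4.3 kcal/mol. Among the card's barriers this one lies under the lower end of the span that holds eight of ten. At 2.9 kcal/mol too high, the estimate's miss is about as large as the card's mean error of 3.2 kcal/mol. At the saddle point, C4-C1 measures 2.31 Å to 2.45 Å in eight of ten of the card's reactions, 2.40 Å by the card's estimate and 2.37 Å in the calculation; S2-C7 measures 2.55 Å to 2.75 Å in eight of ten of the card's reactions, 2.65 Å by the card's estimate and 2.75 Å in the calculation. The saddle point is early, judged by how far the bond changes have come.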